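The groups at the reacting atoms can be read off the reaction as drawn: `O=[C:8]=[CH:6]F.C1CC([CH:2]=[O:4])C1>>O=[C:8]1[C@H:6](F)[C@H:2](C2CCC2)[O:4]1`. As drawn, from left to right, this step is a [2+2] cycloaddition of a ketene with a carbonyl compound to a beta-lactone. The ketene has a cumulated chain: an oxygen, C8 and C6 in a row, joined by two double bonds. C8 is the middle carbon of that chain; it holds the terminal oxygen and C6 and bears no hydrogen. C6 is the outer carbon, and it bears one fluorine atom and one hydrogen atom. The second reactant is an aldehyde. Its carbonyl carbon C2 bears one hydrogen atom and a cyclobutyl group, and its carbonyl oxygen O4 bears nothing further. The cyclobutyl group is attached through one ring carbon, so a ring carbon of the cyclobutane stands directly next to C2. Of the two carbons that join, then, one carries the fluorine and the other carries the cyclobutyl group. Two bonds form in this step. C6-C2 is a new bond between the fluorine-bearing carbon and the cyclobutyl-bearing carbon. C8-O4 is a new bond between the middle carbon of the ketene and the aldehyde oxygen. C6-C8 drops to a single bond, and C2-O4 drops to a single bond. The double bond from C8 to the terminal oxygen stays as drawn, and that oxygen becomes the carbonyl oxygen of the product. The atoms close a four-membered ring in the sequence C8, C6, C2, O4 and back to C8. In that ring C8 is the carbonyl carbon of the ester group, with O4 as the ring oxygen. C6 holds the fluorine and a hydrogen and stands next to the carbonyl carbon, while C2 holds the cyclobutyl group and a hydrogen and stands next to the ring oxygen. C6 and C2 are each drawn with a defined configuration in the product. The bonds of the cyclobutane ring and the bond to fluorine stay as drawn. At B3LYP-D3(BJ)/def2-SVP in the gas phase: electronic energies, counted from the complex of the two partners; a bond's progress is the share made of its change in Wiberg bond order between the path's two ends. The step has a barrier of 18.1 kcal/mol and a reaction energy of -39.3 kcal/mol. At the saddle point C6-C2 measures 2.48 Å (bond order 0.30) and C8-O4 measures 1.55 Å (bond order 0.66). 47%: so far, on the mean, the two forming bonds have come at the saddle point; over 342 steps of the class, computed alike, the median is 34%, and the middle eight tenths run from 29% to 41%: this step lies over the upper end of that span. Up to a reaction energy of -30.7 kcal/mol, their median, these steps make up the more downhill half, with saddle points at a median of 32%; the other half at 36%: in this class the two halves do not part clearly; this step is of the more downhill half. Over 87 classes computed alike the classes' saddle points lie at a median of 27% in the most downhill third of the classes, by their median reaction energies (-107.9 kcal/mol to -31.5 kcal/mol), of 39% in the middle third and of 51% in the third at the uphill end (-9.5 kcal/mol to +39.7 kcal/mol); this step's class, at -30.7 kcal/mol, stands in the middle third; for related steps textbooks know this direction, the more downhill the earlier the saddle point, as the Hammond postulate.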